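One bond has to be made and two broken in `C[CH2:4][S:2][S@@:9](C)=[O:8]>>C[CH:4]=[S:2].C[S:9][OH:8]`: H4-O8 forms, and H4-C4 and S2-S9 break. As drawn, from left to right, this step is a syn elimination of a thiosulfinate over five centres, giving a thiocarbonyl compound and a sulfenic acid. The reactant `C[CH2:4][S:2][S@@:9](C)=[O:8]` holds the chain C4, S2, S9. C4 is the methylene carbon of an ethyl group and carries a methyl group, H4 and a second hydrogen. S2 bears only C4 and S9. S9 carries a methyl group and the doubly bonded O8, and is a stereocentre as drawn. At the saddle point the reacting atoms H4, C4, S2, S9 and O8 form a ring of five atoms. The thiocarbonyl compound is `C[CH:4]=[S:2]` and the sulfenic acid is `C[S:9][OH:8]`. C4-S2 rises to a double bond, leaving C4 with its methyl group and one hydrogen. S9-O8 drops to a single bond, and O8 now bears the former H4. Gas phase, electronic energies, barriers from the reactant at its lowest located minimum; the geometries come from B3LYP-D3(BJ)/def2-SVP. At M06-2X/def2-TZVP this step's barrier is 25.8 kcal/mol, at ωB97M-V/def2-TZVP 27.9 kcal/mol: a move by +2.1 kcal/mol. Computed alike, 96 steps of its class show a median move of +2.1 kcal/mol; the middle eight tenths reach from +1.8 kcal/mol to +2.2 kcal/mol: this step lies inside that span. The barrier at ωB97M-V/def2-TZVP of a next step computed alike is estimated by its barrier at M06-2X/def2-TZVP with the class's median added, give or take 0.3 kcal/mol: the sum lay that near in eight of ten or more of the steps counted. Left as they are, this step's two barriers are 2.1 kcal/mol apart; the median puts the sum at 27.9 kcal/mol, a distance of 0.0 kcal/mol: within the allowance. This step belongs to the 96 steps counted.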